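A: In `CC(C)S[C:1]([O:3][CH2:9][CH:5]=[CH2:8])=[S:4]>>CC(C)S[C:1](=[O:3])[S:4][CH2:8][CH:5]=[CH2:9]`, S4-C8 forms and O3-C9 breaks.

B: What else has to change in the drawing?

A: C1-O3 rises to a double bond, and S4-C1 drops to a single bond. At the other end of the chain, C9-C5 rises to a double bond, and C5-C8 drops to a single bond.

B: What do we call the step?

A: As drawn, from left to right, this step is a [3,3] rearrangement of an O-allylic thiono compound to the S-allylic thiolo compound, drawn as one step.

B: Which groups sit on the reacting atoms?

A: C1 carries a sulfur bearing an isopropyl group. C9 and C8 each bear two hydrogens, and C5 bears one. Nothing else stands on the chain of three carbons.

B: Trace the atoms for me. What shape do they take at the saddle point?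

A: Walk from S4 to C1, O3, C9, C5 and C8, then back to S4 through the new bond. The reacting atoms form a ring of six atoms, and the calculation finds a chair.

B: How long are the two key bonds there?

A: The optimised structure has 2.61 Å for S4-C8 and 1.92 Å for O3-C9 at the transition state. For scale, the ends of the path show O3-C9 at 1.44 Å at the reactant end of the path and S4-C8 at 1.84 Å at the product end of the path.

B: Lengths of two different bonds are hard to set side by side. Which of the two has come further?

A: Bond orders can answer that, and charges are IAO charges and bond orders are Wiberg bond orders in the IAO basis, at B3LYP-D3(BJ)/def2-SVP. S4-C8 has covered 30% of the way to its product bond order at the transition state, and O3-C9 has covered 55% of the way to its product bond order. At the transition state, S4-C8 is less advanced than O3-C9.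

B: Where does that place the saddle point between reactant and product?

A: On average the two forming and breaking bonds stand at 43% of their change in bond order at the transition state, and the saddle point is central. Along the way, the path has a single stage.

B: O3 and S4 swap roles in this step. What happens to the charge on each of them?

A: O3 carries a charge of -0.29 e on O3 at the reactant end of the path and a charge of -0.39 e on O3 at the transition state. S4 carries a charge of -0.17 e on S4 at the reactant end of the path and a charge of -0.15 e on S4 at the transition state.

B: How high is the climb to that saddle point?

A: What follows is free energy (low modes after Grimme, 1 atm) at M06-2X/def2-TZVP on geometries from B3LYP-D3(BJ)/def2-SVP in the gas phase, with each barrier counted from the reactant at its lowest located minimum, wherever nothing else is named. The calculation gives a barrier that comes to 28.8 kcal/mol above the reactant at its lowest located minimum, in free energy (low modes after Grimme, 1 atm) at M06-2X/def2-TZVP//B3LYP-D3(BJ)/def2-SVP in the gas phase.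

B: And where does the step end?

A: The step closes with a reaction energy of -16.5 kcal/mol between the reactant and the product, each at its lowest located minimum, in free energy (low modes after Grimme, 1 atm) at M06-2X/def2-TZVP//B3LYP-D3(BJ)/def2-SVP in the gas phase.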